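Student: What happens in this step, and how high is its barrier at each level of theory that was tried?

Tutor: Let us start with the reactant as it is drawn, `C/[CH:4]=[C:3](/N)N[C:6](=O)[OH:2]`. C4 and C3 are joined by a double bond. C4 carries a methyl group and one hydrogen. C3 carries an amino group and a second nitrogen, and that nitrogen leads on to C6. C6 is a carbonyl carbon, and it also holds the hydroxyl oxygen O2. The chain from C3 through nitrogen to C6 is already there, so C3 and C6 stand one atom apart.

Now the product, `C[C@@H:4]([OH:2])[C@:3]1(N)N[C:6]1=O`. The bond C6-C3 forms, and with the nitrogen between these two carbons a ring of three atoms closes. The hydroxyl group changes its place: C6-O2 breaks, and C4-O2 forms. C3-C4 drops to a single bond. C6 keeps its carbonyl oxygen, and C4 ends as a carbon with methyl, hydrogen and hydroxyl on it.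

All of this is written as one step, and the four atoms C3, C4, O2 and C6 are the ones that take part. At the saddle point the reacting atoms form a ring of four atoms.

What do the structures leave open? How high is the climb to that saddle point? How far is the product from the reactant in energy? And how far do these numbers differ when the same geometries are evaluated at another level? Before any energy, the convention: barriers are counted from the minimum at the reactant end of the path; unless something else is named they are given in electronic energy, in the gas phase, at B3LYP-D3(BJ)/def2-SVP.

For the climb, on the geometries optimised at B3LYP-D3(BJ)/def2-SVP, the saddle point's and those of the minima on both sides, the barrier in electronic energy above the minimum at the reactant end of the path in the gas phase comes to 97.2 kcal/mol at B3LYP-D3(BJ)/def2-SVP, 98.1 kcal/mol at M06-2X/def2-TZVP and 95.2 kcal/mol at ωB97M-V/def2-TZVP. Across the whole step, the geometry's own level yields a 44.0 kcal/mol reaction energy in electronic energy between the minima at the two ends of the path at B3LYP-D3(BJ)/def2-SVP in the gas phase.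

Next I take the other levels one by one. For the first, going from B3LYP-D3(BJ)/def2-SVP to M06-2X/def2-TZVP//B3LYP-D3(BJ)/def2-SVP, in electronic energy in the gas phase, moves the barrier, counted from the minimum at the reactant end of the path, by 0.8 kcal/mol, which counts as about the same. From reactant to product it gives a 41.3 kcal/mol reaction energy in electronic energy between the minima at the two ends of the path at M06-2X/def2-TZVP//B3LYP-D3(BJ)/def2-SVP in the gas phase.

For the last level the step comes out with a 40.9 kcal/mol reaction energy in electronic energy between the minima at the two ends of the path at ωB97M-V/def2-TZVP//B3LYP-D3(BJ)/def2-SVP in the gas phase. As for its barrier, going from B3LYP-D3(BJ)/def2-SVP to ωB97M-V/def2-TZVP//B3LYP-D3(BJ)/def2-SVP, in electronic energy in the gas phase, lowers the barrier, counted from the minimum at the reactant end of the path, by 2.1 kcal/mol.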